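Question: how far along its path does the saddle point of this step lie, and where does that place the step among others of its class?

The path starts at the reactant end, before any bond has started to change, with the two molecules on the left of `CO[B:8](OC)[CH2:4][CH:5]=[CH2:2].FC(F)[CH:1]=[O:3]>>CO[B:8](OC)[O:3][C@H:1](C(F)F)[CH2:2][CH:5]=[CH2:4]`. The step drawn here, read from left to right, is an allylboration of an aldehyde.

The boron compound is `CO[B:8](OC)[CH2:4][CH:5]=[CH2:2]`. Its boron atom, B8, carries two methoxy groups and a three-carbon allyl chain. That chain is attached through the methylene carbon C4, which is joined to the CH carbon C5, and C5 is joined by a double bond to the terminal methylene carbon C2. Neither C2 nor C4 carries a substituent beyond its two hydrogens, and C5 carries one hydrogen.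

The aldehyde is `FC(F)[CH:1]=[O:3]`. Its carbonyl carbon, C1, carries one hydrogen and a difluoromethyl group, whose carbon bears two fluorines and one hydrogen. The carbonyl oxygen, O3, is bonded to C1 alone. Neither molecule carries a formal charge.

Now the account of the bonds. Two bonds form and one breaks. C2-C1 forms, joining the terminal carbon of the allyl chain to the carbonyl carbon. B8-O3 forms, joining boron to the carbonyl oxygen. C4-B8 breaks, which frees the chain from boron at its other end. Three further bonds change their order. O3-C1, drawn double in the aldehyde, drops to a single bond. C2-C5, drawn double in the boron compound, drops to a single bond. C5-C4, drawn single there, rises to a double bond. The chain therefore changes its point of attachment: it leaves boron through C4 and arrives at the former carbonyl carbon through C2.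

At the saddle point the reacting atoms C1, C2, C5, C4, B8 and O3 form a ring of six atoms, and its shape is a boat.

The other end of the path is `CO[B:8](OC)[O:3][C@H:1](C(F)F)[CH2:2][CH:5]=[CH2:4]`. Here boron carries three oxygens, namely the two methoxy groups and O3. C1 is now a stereocentre, drawn as one configuration, and bears O3, its hydrogen, the difluoromethyl group and C2. The allyl chain ends in a terminal double bond at C4.

Energies are electronic, at B3LYP-D3(BJ)/def2-SVP in the gas phase, counted from the complex of the two partners; how far a bond has come means the share made of its change in Wiberg bond order between the path's two ends. This step's barrier is 10.1 kcal/mol and its reaction energy -46.0 kcal/mol. The saddle point has C2-C1 at 2.40 Å (bond order 0.22), B8-O3 at 1.68 Å (bond order 0.54) and C4-B8 at 1.70 Å (bond order 0.76). At the saddle point the three forming and breaking bonds have come 30% of their way on the mean; its class, 67 steps computed alike, has a median of 38%, with eight of ten from 29% to 45%: this step lies at the lower edge of that span. These steps split at their median reaction energy, -36.4 kcal/mol: the more downhill half has its saddle points at a median of 34%, the other half at 43%: in this class the bonds have come less far at the saddle points of the more downhill steps; this step is of the more downhill half. Three classes, computed alike and ordered by their median reaction energies, each with that median and, behind it, the median of how far the bonds have come at its saddle points: this step's class, 67 steps: -36.4 kcal/mol, 38%; a transfer of two hydrogens from formic acid to an imine, drawn as one step, 37 steps: -17.3 kcal/mol, 50%; a loss of carbon dioxide from a 1,3,4-oxathiazol-2-one to a nitrile sulfide, 44 steps: +8.6 kcal/mol, 62%.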